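`CS[C:4](=[S:1])[O:5][CH2:3][CH2:7]CC#N>>CS[C:4]([SH:1])=[O:5].N#CC[CH:7]=[CH2:3]`

`CS[C:4](=[S:1])[O:5][CH2:3][CH2:7]c1cccc(F)c1>>CS[C:4]([SH:1])=[O:5].Fc1cccc([CH:7]=[CH2:3])c1`

As drawn, from left to right, either reaction is a Chugaev elimination.

One swap separates the two structures: the group on C7. In the cyanomethyl member it is a methylene bonded to C7 and carrying a cyano group; in the 3-fluorophenyl member it is a benzene ring bonded to C7, with fluorine meta to that link. So the changed group stands directly on a reacting atom, the carbon that gives up H7 and ends up in the new alkene.

The rest is shared. Both reactants are methyl xanthates: C4 carries a methylthio group, a double bond to S1 and a single bond to O5; O5 is bonded to the C3 methylene, and C3 to C7, which holds H7. H7-S1 forms, while H7-C7 and C3-O5 break. C7-C3 rises to a double bond, O5-C4 rises to a double bond, and C4-S1 drops to a single bond. At the transition state the reacting atoms form a ring of six atoms.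

Two products come out of each member. One is common to both: C4 keeps its methylthio group and now has a carbonyl with O5 and a thiol with S1 and H7. The other is an alkene with C3 as its terminal methylene and C7 still carrying the group.

A barrier means, for both members, the height above the reactant at its lowest located minimum; every barrier below is computed at B3LYP-D3(BJ)/def2-SVP in the gas phase; at 1.0 kcal/mol or less a gap counts as too close to call; both kinds of energy rest on the geometries computed at B3LYP-D3(BJ)/def2-SVP, and the harmonic frequencies are computed there too; a free energy here means 298.15 K and an ideal gas at 1 atm for every molecule. The cyanomethyl member's barrier stands at 41.0 kcal/mol and the 3-fluorophenyl member's at 38.5 kcal/mol in electronic energy; the gap is 2.5 kcal/mol, and the lower barrier is the 3-fluorophenyl member's. The cyanomethyl member comes to a barrier of 35.1 kcal/mol in free energy, the 3-fluorophenyl member to one of 34.0 kcal/mol; between the two lies a gap of 1.1 kcal/mol, the 3-fluorophenyl member being the lower. Going from electronic energy to free energy, the barrier of the cyanomethyl member moves by -5.9 kcal/mol, that of the 3-fluorophenyl member by -4.5 kcal/mol; the gap between the two, counted as the 3-fluorophenyl member's barrier less the cyanomethyl member's, changes from -2.5 kcal/mol to -1.1 kcal/mol, by 1.4 kcal/mol. For the 75 pairs counted in this class, which 92 reactions make up, the sizes of the moves have these medians: 5.2 kcal/mol for a barrier, 0.6 kcal/mol for a gap; for eight of ten gaps the move is 1.2 kcal/mol or less; the order that is called in electronic energy, in 56 pairs, stands in free energy in 46, is turned round in none and is too close to call in 10; this pair is among those counted. As for a further pair of this class, what the gap is in electronic energy serves as the estimate in free energy, and eight of ten stay within 1.2 kcal/mol of that; a single barrier is another matter: its median move, 5.2 kcal/mol, is at least twice the gap's, 0.6 kcal/mol; none of these numbers says how accurate the harmonic treatment is. The gap of this pair moves by 1.4 kcal/mol, which lies beyond the 1.2 kcal/mol that covers eight cases of ten; the 3-fluorophenyl member has the lower barrier in electronic energy and in free energy alike: the order holds.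

How often such an estimate holds was counted on some computed cases of the class; for further cases it may hold less often.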